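The methoxy member as drawn: `CO[C:3]1=[C:8](Cl)[CH2:5][O:2][C:7](=O)[CH2:6]1>>CO[C:3]([C:8](Cl)=[CH2:5])=[CH2:6].O=[C:7]=[O:2]`. The 4-acetylphenyl member as drawn: `CC(=O)c1ccc([C:3]2=[C:8](Cl)[CH2:5][O:2][C:7](=O)[CH2:6]2)cc1>>CC(=O)c1ccc([C:3]([C:8](Cl)=[CH2:5])=[CH2:6])cc1.O=[C:7]=[O:2]`. The pair shown is made of two reactions of a single class: from left to right as drawn, a retro-hetero-Diels-Alder loss of carbon dioxide from a 3,6-dihydro-2-pyranone to a diene each time.

Same in both members: a six-membered ring of C3, C8, C5, O2, C7 and C6, with a double bond between C3 and C8, chlorine on C8 and a carbonyl oxygen on C7. Left-hand side: one molecule, that ring compound. Right-hand side: two molecules, an open-chain diene and carbon dioxide. Two bonds break, C6-C7 and C5-O2, and the ring is gone. No new pair of atoms gets joined; the changes on the right-hand side sit on pairs already bonded. C6-C3 rises to a double bond. C8-C5 rises to a double bond. O2-C7 rises to a double bond. C3-C8 drops to a single bond. Reading along the diene chain: C6, C3, C8, C5, with methylene ends at C6 and C5. C7 ends up in carbon dioxide, carrying O2 and its carbonyl oxygen.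

The one group that changes is the one on C3, and it stands there on both sides of each reaction. C3 is itself an atom whose bonds change, and it is next to C6, one end of the broken C6-C7 bond. In the methoxy member an oxygen is attached to C3, with its methyl one atom further off. In the 4-acetylphenyl member a carbon of the phenyl ring is attached to C3, and the acetyl group stands further off, across that ring.

Reaction energies are ranked with their signs, the more negative being the lower, and not ranked at 1.0 kcal/mol or less apart; the same structures, those optimised at B3LYP-D3(BJ)/def2-SVP, are used at both levels; either member's reaction energy is a difference between the separate, relaxed molecules of the two sides: right-hand side less left-hand side; what is compared throughout is the electronic reaction energy in the gas phase.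

At M06-2X/def2-TZVP the reaction energy of the methoxy member is -3.2 kcal/mol and that of the 4-acetylphenyl member 1.3 kcal/mol, so that the methoxy member lies 4.5 kcal/mol lower.

At ωB97M-V/def2-TZVP the methoxy member shows a reaction energy of -3.0 kcal/mol, the 4-acetylphenyl member one of 1.3 kcal/mol; the two differ by 4.3 kcal/mol, with the methoxy member the lower.

The difference, the 4-acetylphenyl member's reaction energy less the methoxy member's, is itself a reaction energy: that of a formal exchange, the 4-acetylphenyl member's reaction run forwards and the methoxy member's run backwards.

The step from M06-2X/def2-TZVP to ωB97M-V/def2-TZVP changes the reaction energy of the methoxy member by +0.2 kcal/mol and that of the 4-acetylphenyl member by 0.0 kcal/mol; the difference reads +4.5 kcal/mol at M06-2X/def2-TZVP and +4.3 kcal/mol at ωB97M-V/def2-TZVP and so changes by 0.2 kcal/mol.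

For 387 pairs from 306 reactions of the class, 0.3 kcal/mol is the median size of a difference's change, 0.3 kcal/mol that of a reaction energy's shift; in eight pairs out of ten the change is 0.6 kcal/mol or less; ranking is possible at M06-2X/def2-TZVP for 272 pairs: at ωB97M-V/def2-TZVP the ranking comes out the same in 255, opposite in none, too close to call in 17; this pair was itself counted.

Looking ahead to the next pair of this class, estimate the difference at ωB97M-V/def2-TZVP by the one at M06-2X/def2-TZVP; eight times out of ten the two lie within 0.6 kcal/mol; the ranking is kept in 255 of 272 ranked pairs; single reaction energies are shifted no more than differences in this class: 0.3 kcal/mol against 0.3 kcal/mol in the median; what is measured is the change of level, not the error of either level.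

For this pair the rule is off by 0.2 kcal/mol, a miss within the 0.6 kcal/mol that covers eight pairs in ten; the ranking is the same both times: the methoxy member lies lower at M06-2X/def2-TZVP and at ωB97M-V/def2-TZVP.

How often such an estimate holds was counted on some computed cases of the class; for further cases it may hold less often.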